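What happens when these two molecules meet, and how close can someone get by reasoning from the structures alone?

Let us begin with what the forecaster could see: the structures, the bonds that change, the level, the medium and what was asked. It could see no number from the calculation. The reaction as drawn is `C1CC1[N+:8](=[CH2:9])[O-:7].COC(=O)CC[C:1]#[CH:3]>>COC(=O)CC[C:1]1=[CH:3][CH2:9][N:8](C2CC2)[O:7]1`.

As drawn, from left to right, this step is a 1,3-dipolar cycloaddition of a nitrone to an alkyne.

Partner A is `[CH2:9]=[N+:8]([O-:7])C1CC1`, which bears O7, N8 and C9, and partner B is `[CH:3]#[C:1]CCC(=O)OC`, which bears C1 and C3.

Read the drawing slowly. In partner A, N8 stands between O7 and C9 and carries the cyclopropyl group. In partner B, C3 is the terminal carbon of the triple bond, and C1 is the internal carbon. C1 bears a two-carbon chain that ends in the ester group. Two bonds form, C9-C3 and O7-C1, and a ring of five atoms closes through O7, N8, C9, C3 and C1. C9-N8 drops to a single bond, and the product keeps a double bond between C1 and C3.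

Now follow the forecaster's thinking. With no substituent on C9, partner A should be a small and reactive dipole. The ester group should be too far from the triple bond to conjugate with it, so partner B should behave as an ordinary terminal alkyne. The forecaster inferred a figure for the barrier from these two points. The forecaster mistook C9 for the nucleophilic end, which in a nitrone is the oxygen, and so reasoned that C9 should drive C9-C3, and that this bond should be the shorter of the two at the transition state. O7-C1 would trail it at a greater length. The forecaster concluded that forming two bonds and a ring should release a lot of energy, and that the transition state should come early with both forming bonds still long.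

Now we can turn to the calculation. One convention comes first: energies are given in electronic energy at ωB97M-V/def2-TZVP//B3LYP-D3(BJ)/def2-SVP in the gas phase and a barrier is counted from the complex of the two partners, unless something else is named. The path has a single stage. One figure for the climb is a barrier that comes to 6.3 kcal/mol in electronic energy above the separated molecules at B3LYP-D3(BJ)/def2-SVP in the gas phase. Then comes a barrier that comes to 19.7 kcal/mol in electronic energy above the complex of the two partners at ωB97M-V/def2-TZVP//B3LYP-D3(BJ)/def2-SVP in the gas phase; the blind forecast of 14.0 kcal/mol for the barrier in electronic energy above the complex of the two partners at ωB97M-V/def2-TZVP//B3LYP-D3(BJ)/def2-SVP in the gas phase proved 5.7 kcal/mol too low. Beyond the saddle point lies a reaction energy that comes to -41.6 kcal/mol in electronic energy between the minima at the two ends of the path at ωB97M-V/def2-TZVP//B3LYP-D3(BJ)/def2-SVP in the gas phase.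

What does it cost to bend the partners into the shape of the saddle point? The electronic distortion energy of partner A at B3LYP-D3(BJ)/def2-SVP in the gas phase, 13.6 kcal/mol, and that of partner B, 13.1 kcal/mol, are about the same. Set against that cost is an electronic interaction energy of -20.3 kcal/mol between the two distorted partners at the transition state at B3LYP-D3(BJ)/def2-SVP in the gas phase. On the orbital side, the gap from the HOMO of partner B to the LUMO of partner A at B3LYP-D3(BJ)/def2-SVP, 6.6 eV, is larger than the gap from the HOMO of partner A to the LUMO of partner B at B3LYP-D3(BJ)/def2-SVP, 6.3 eV.

Next, look at the geometry. The saddle point has a single imaginary frequency of 439i cm-1. C9-C3 makes up 69% of the stretching of the two forming bonds in the imaginary mode, and O7-C1 makes up 31% of the stretching of the two forming bonds in the imaginary mode.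

The optimised structure places C9-C3 at 2.08 Å at the transition state; the forecast of 2.20 Å for C9-C3 proved 0.12 Å too long, which counts as a hit. At the second new bond it has O7-C1 at 2.21 Å; the forecast of 2.35 Å for O7-C1 proved 0.14 Å too long, which counts as a hit. For comparison, the closed ring has C9-C3 at 1.51 Å at the product end of the path and O7-C1 at 1.37 Å.

Lengths are one measure, and bond orders are another. The bond orders are of Wiberg's kind, in the IAO basis, at B3LYP-D3(BJ)/def2-SVP. The two new bonds show a bond order of 0.41 for C9-C3 at the transition state and a bond order of 0.28 for O7-C1. The three bonds present from the start show a bond order of 1.36 for C9-N8, a bond order of 2.47 for C3-C1 and a bond order of 1.21 for N8-O7.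

Last comes the question of how far along the path this point lies. The two new bonds have a synchronicity of 0.80 at the transition state, and along the path C9-C3 changes before O7-C1. C9-C3 has made 40% of its change in bond order at the transition state, and O7-C1 has made 26% of its change in bond order. The two forming bonds have made 33% of their change in bond order on average. The blind forecast that the transition state would be early holds: the saddle point is early.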